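Bonds to make and break in `[H]/N=[C:6](/NN/[C:4](C)=[N:3]\[H])[NH2:7]>>[H]/N=[C:6]1/NN[C:4](C)([NH2:7])[NH:3]1`: C4-N7 and C6-N3 to make, C6-N7 to break. Two carbon-nitrogen bonds form, a carbon-nitrogen bond breaks and a carbon-nitrogen double bond becomes a single bond: this pattern the step shares with the other members of its class, steps that start from one molecule, all from a public data set, all recomputed at one level. The class takes in which changing bonds share an atom and leaves out all else in a structure; in size the members go up to 10 non-hydrogen atoms.

The reactant is one open-chain molecule, and the middle of the chain is a pair of directly bonded nitrogens, each with one hydrogen. At one end of that pair stands C6, which bears three nitrogens: one of the pair, an imine nitrogen with its hydrogen, and N7, an amino nitrogen with two hydrogens. At the other end stands C4, which bears the other nitrogen of the pair, a methyl group and N3, a doubly bonded nitrogen with one hydrogen. The four reacting atoms are therefore C4, N3, C6 and N7, and at the saddle point they form a ring of four atoms. C4-N3 drops to a single bond. In the product, C6-N3 closes a five-membered ring of C4, N3, C6 and the two bonded nitrogens. N3 is now a ring nitrogen with one hydrogen between the two carbons. C4 is a ring carbon with four single bonds, and the amino group of N7 stands on it. C6 keeps no bond to N7.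

One level throughout, B3LYP-D3(BJ)/def2-SVP, gas phase, geometries and harmonic frequencies included; in this class one molecule passes through the saddle point; each barrier is taken from the minimum at the reactant end of the path. A barrier with zero-point energy is the electronic barrier plus the change in the energy that vibrations retain at absolute zero. For this step the calculation gives 74.8 kcal/mol in electronic energy and 74.1 kcal/mol with zero-point energy: its correction is -0.7 kcal/mol. Counted over 97 of the class's steps, the correction has a median of -1.9 kcal/mol; the middle four fifths reach from -3.4 kcal/mol to -1.0 kcal/mol; the step told here lies over that range. On a further step of the class take 1.9 kcal/mol off the electronic barrier and keep a margin of 1.5 kcal/mol: that held in at least four of five counted steps. Tried on this step: 74.8 kcal/mol with 1.9 kcal/mol taken off comes to 72.9 kcal/mol; the calculation gives 74.1 kcal/mol: 1.2 kcal/mol off, inside the margin; the margin is the greater distance from the median to an end of the range, so a step past the end nearer the median may still fall inside it.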